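Question: how high is the barrier of the step below, and how long are its changing bonds to hydrogen at the saddle point?

The forecaster saw the structures, the bonds that change, the level and the medium, and it saw no number of the calculation. The reaction as drawn is `Cc1cc(O)cc2oc(=O)cc(C[N@@H+:7](Cc3cn(-c4ccc(Br)cc4)nn3)[C@:4](Oc3ccccc3)(OC(C)(C)C)[O-:2])c12.[c:11]1([nH:6]cccc1)=[O:1]>>c1c(c2c(cc(cc2oc1=O)O)C)C[N:7]([C@:4](OC(C)(C)C)([OH:2])Oc1ccccc1)Cc1cn(-c2ccc(Br)cc2)nn1.c1cc[n:6][c:11](c1)[OH:1]`. On the left stand two molecules, the substrate and the pyridone. In the substrate, N7 carries H7 and a positive formal charge, and O2 carries a negative formal charge on C4. That same C4 bears a phenoxy group and a tert-butoxy group and is bonded to N7. In the pyridone, N6 carries H6, and O1 sits on C11. On the right, O2 carries the former H6 and O1 carries the former H7. So O2-H6 and H7-O1 form, while N7-H7 and N6-H6 break. The change drawn is a proton relay through 2-pyridone that turns a zwitterionic tetrahedral adduct into the neutral one.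

The forecaster reasoned that the separated charges on N7 and O2 were poorly stabilized. It judged O2 to be an intensely basic alkoxide and N7 to be a strong acid right beside it. The forecaster expected that neutralizing this pair would release a lot of energy. The forecaster concluded that the barrier should be low. It argued that O2 was the strongest driving partner in the exchange. The forecaster reasoned that H6 should therefore move first. N6-H6 should be clearly stretched at the saddle point. H7 should move a little less, and the new H7-O1 contact should be long at the transition state.

Now for the calculation. The origin of the geometries and energies is OrbMol v2, which is a neural network potential. Numbers mean gas-phase electronic energy, measured from the reactant-side minimum, unless said otherwise; in that minimum the molecules lie together as one complex.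

This step has a 6.4 kcal/mol barrier. The blind forecast of 3.0 kcal/mol for the barrier proved 3.4 kcal/mol too low. Its two sides are separated by a reaction energy of -1.1 kcal/mol, between the path's two minima, the products staying together as one complex. At this level and between these minima, the step releases less energy than the forecaster expected. The path began from one starting conformer.

The geometry comes next. The bond orders are of Wiberg's kind, taken from GFN2-xTB. Around H7, the reactant has N7-H7 at 1.04 Å at the start of the path, and the transition state has an N7-H7 separation of 1.10 Å in the transition structure. That saddle point also carries N7-H7 with a bond order of 0.71 and H7-O1 with a bond order of 0.18. The contact from H7 to O1 stands at an H7-O1 distance of 1.51 Å in the transition structure. The forecast of 1.40 Å for H7-O1 ended up 0.11 Å too short. The product has H7-O1 of length 1.00 Å at the end of the path.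

Beyond the bonds to hydrogen, the saddle point shows C4-O2 with a bond order of 1.13 at the saddle, N7-C4 with a bond order of 0.80 and O1-C11 with a bond order of 1.39.

Around H6, the product has O2-H6 measuring 0.99 Å at the product end, and the transition state has O2-H6 at 1.15 Å in the transition structure. The same structure carries O2-H6 with a bond order of 0.51 and N6-H6 with a bond order of 0.35. The remaining bond is the one that H6 gives up, and the reactant has N6-H6 measuring 1.05 Å at the reactant end of the path. At the saddle point the computed structure shows N6-H6 of length 1.36 Å in the transition state. The forecast of 1.30 Å for N6-H6 was 0.06 Å too short. The potential mimics ωB97M-V/def2-TZVPD. The energy of the saddle point was lowered by three tenths of a kcal/mol, a shift fitted to DFT on similar steps.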